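On the reacting atoms of `N#Cc1ccc([C:6]#[N+:8][N-:1][CH:2]=[CH2:4])cc1>>N#Cc1ccc([C:6]2=[N:8][N:1]=[CH:2][CH2:4]2)cc1` sit a para-cyanophenyl group at C6, one hydrogen at C2 and two hydrogens at C4. As drawn, from left to right, this step is a 1,5-electrocyclisation of an N-vinyl nitrile imine. The reactant `[CH2:4]=[CH:2][N-:1][N+:8]#[C:6]c1ccc(C#N)cc1` is an open chain: C6 is joined by a triple bond to N8, which carries the formal positive charge; N8 is bonded to N1, which carries the formal negative charge; and N1 bears the vinyl group, whose inner carbon is C2 and whose methylene end is C4. The product `N#Cc1ccc([C:6]2=[N:8][N:1]=[CH:2][CH2:4]2)cc1` is a five-membered ring of three carbons and two adjacent nitrogens, with no formal charge on any atom and the cyanophenyl group as its one substituent. The new bond is C6-C4, which joins the two ends of the chain and closes the ring. No bond is broken outright. C6-N8 is drawn as a triple bond in the reactant and as a double bond in the product. C2-C4 drops to a single bond. N1-C2 rises to a double bond. C4 in the product is a ring methylene group flanked by C6 and C2, each of them doubly bonded to a nitrogen. Both levels are run on one set of geometries, from B3LYP-D3(BJ)/def2-SVP; reaction energies are differences between the reactant and the product, each at its lowest located minimum; the energies are electronic, in the gas phase. At B3LYP-D3(BJ)/def2-SVP this step's reaction energy is -37.8 kcal/mol; at ωB97M-V/def2-TZVP it is -50.6 kcal/mol; the shift is -12.8 kcal/mol. Among the 133 steps counted for this class, the shift has a median of -11.2 kcal/mol, eight of ten from -12.4 kcal/mol to -10.3 kcal/mol; this step, one of those counted, lies under that span. On a further step of the class, its reaction energy at B3LYP-D3(BJ)/def2-SVP less 11.2 kcal/mol stands for the one at ωB97M-V/def2-TZVP, usually to within 1.2 kcal/mol, that span's farthest reach from its median; it is the shift's spread that the margin measures: how near either level comes to the true value is another matter. For this step the rule yields -37.8 kcal/mol less 11.2 kcal/mol, that is -49.0 kcal/mol; at ωB97M-V/def2-TZVP the calculation gives -50.6 kcal/mol, a gap of 1.6 kcal/mol, outside the margin.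

How often such an estimate holds was counted on some computed cases of the class; for further cases it may hold less often.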